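Groups at the reacting atoms, read off the drawing `CC(C)(Br)[C:6]#[CH:1].C[S:5][OH:4]>>CC(C)(Br)/[CH:6]=[CH:1]/[S@@:5](C)=[O:4]`: in the alkyne, C1 is the terminal carbon and carries one hydrogen, while C6 carries a carbon with two methyl groups and a bromine. In the sulfenic acid, S5 carries a methyl group and O4, and O4 carries H4. The step drawn here, read from left to right, is a syn addition of a sulfenic acid to an alkyne over five centres, giving the vinyl sulfoxide. Two bonds form and one breaks. C1-S5 forms between the terminal alkyne carbon and the sulfur. C6-H4 forms at the inner alkyne carbon, and O4-H4 breaks, so the hydrogen on oxygen ends up on carbon. The triple bond C6-C1 of the alkyne stands as a double bond in the product. There, C1 bears S5 and one hydrogen, and C6 bears the former H4 and the bromine-carrying carbon, with S5 and that carbon drawn trans across the double bond. S5 is now a sulfoxide sulfur, with a methyl group, C1 and a double bond to O4. One level throughout, B3LYP-D3(BJ)/def2-SVP, geometries and harmonic frequencies included; 298.15 K, ideal gases at 1 atm each; in this class two molecules meet at the saddle point; each barrier is taken from the separated molecules. To the electronic barrier are added the changes in zero-point energy and thermal enthalpy and the entropy term, which is minus the temperature times the change in entropy. A correction of +11.4 kcal/mol leads from this step's barrier of 6.7 kcal/mol in electronic energy to 18.1 kcal/mol in free energy. +12.7 kcal/mol is the entropy term by itself: where two molecules moved and turned freely, one unit does so at the saddle point, and the rest has become vibration. Four in five of 338 counted steps of the class show a correction from +9.4 kcal/mol to +12.2 kcal/mol, median +10.7 kcal/mol; this step's correction lies inside that range. The class's lesson for a further step: electronic barrier plus 10.7 kcal/mol for the barrier in free energy; a margin of 1.5 kcal/mol covered at least four in five counted steps. Here: 6.7 kcal/mol plus 10.7 kcal/mol makes 17.4 kcal/mol, against 18.1 kcal/mol computed: 0.7 kcal/mol apart, inside the margin.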